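What really happens to the bonds when this thiol meets this carbonyl oxide?

A good place to begin is the list of bonds that have to be made and broken in `C[C:8](C)=[O+:5][O-:1].CC(=O)CC[SH:6]>>CC(=O)CC[S:6][C:8](C)(C)[O:5][OH:1]`. C8-S6 forms, O1-H6 forms and S6-H6 breaks.

Let us read the two partners one at a time. In `C[C:8](C)=[O+:5][O-:1]`, C8 carries two methyl groups and a double bond to O5; O5 bears the formal positive charge and is joined to O1, which bears the formal negative charge. In `CC(=O)CC[SH:6]`, S6 carries H6 and stands at the end of a two-carbon chain, and the other end of that chain is a ketone carbonyl with a methyl group on it. None of the ketone's atoms carries a label.

On the right, `CC(=O)CC[S:6][C:8](C)(C)[O:5][OH:1]` has S6 joined to C8, and C8 holds S6, O5 and the two methyl groups. O5 is joined to O1, and O1 carries the former H6. C8-O5 drops to a single bond, and the structure as drawn has no formal charge on O5 or O1.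

It helps to count neighbours. C8 starts with three and has four on the right. O1 starts with one, O5, and has two on the right, O5 and the former H6. S6 starts with two, a methylene carbon and H6, and again has two on the right, that carbon and C8.

The step drawn here, read from left to right, is an addition of the S-H bond of a single thiol molecule across a carbonyl oxide, computed in the gas phase.

Two conventions hold for all that comes next. The level is B3LYP-D3(BJ)/def2-SVP in the gas phase, the energies are given in electronic energy and a barrier is counted from the complex of the two partners, unless something else is named. The charges are IAO charges and the bond orders are of Wiberg's kind, in the IAO basis. The path has a single stage.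

Where along the path does the transition state lie? 26% of the stretch of the path in which the bonds change lies before the transition state. Now look at H6, S6, O1 and C8: 25% of the way along the stretch of the path in which the bonds change, the electronic energy at B3LYP-D3(BJ)/def2-SVP in the gas phase lies 6.6 kcal/mol above the complex of the two partners; C8-S6 measures 2.82 Å (bond order 0.17), O1-H6 measures 1.46 Å (0.27), S6-H6 measures 1.49 Å (0.69).

How high is the climb? The calculation finds a barrier of 6.6 kcal/mol at B3LYP-D3(BJ)/def2-SVP in the gas phase, in electronic energy, above the complex of the two partners. Beside it stands a barrier of 7.9 kcal/mol at ωB97M-V/def2-TZVP//B3LYP-D3(BJ)/def2-SVP in the gas phase, in electronic energy, above the complex of the two partners.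

How far have the three bonds moved at the transition state? At the transition state the three forming and breaking bonds stand, on average, at 27% of their change in bond order; under 40% counts as early and over 60% as late, so it is early; the per cent of the stretch measures something else, the place on the way.

Do O1-H6 and S6-H6 change one after the other, or as a pair? Along the path O1-H6 and S6-H6 change together. O1-H6 and S6-H6 are about equally far along at the transition state.

And where on the stretch does C8-S6 reach the midpoint of its change? C8-S6 reaches half of its change at 41% of the stretch of the path in which the bonds change.

Look once more at C8, S6, O1 and H6: 96% of the way along the stretch of the path in which the bonds change, the electronic energy at B3LYP-D3(BJ)/def2-SVP in the gas phase lies 18.1 kcal/mol below the complex of the two partners; C8-S6 measures 2.08 Å (bond order 0.82), O1-H6 measures 0.99 Å (0.78), S6-H6 measures 2.24 Å (0.10).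

From the point at 96% of that stretch the energy has 4.7 kcal/mol yet to fall to the minimum at the product end of the path. The calculation gives a reaction energy of -22.8 kcal/mol at B3LYP-D3(BJ)/def2-SVP in the gas phase, in electronic energy, between the minima at the two ends of the path.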